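`C[C:2](=O)[CH2:8][CH:1]=O`

Four atoms make up the ring in which the bonds change at the saddle point: C1, H1, C2 and C8. The reactant `C[C:2](=O)[CH2:8][CH:1]=O` carries an aldehyde carbon, C1, and a ketone carbon, C2, both joined to the methylene carbon C8. H1 sits on C1. In the products `C[CH:2]=O` and `[CH2:8]=[C:1]=O`, the former H1 is found on C2, and C8 has kept only C1 as its carbon neighbour. Read from the drawn structures, C1-H1 breaks, C2-H1 forms, C2-C8 breaks, and C8-C1 rises to a double bond. All four changes belong to the same step, written in full as `C[C:2](=O)[CH2:8][CH:1]=O>>C[CH:2]=O.O=[C:1]=[CH2:8]`.

The saddle point and the minima on both sides of it were optimised at B3LYP-D3(BJ)/def2-SVP, and each further level enters as a single point on those geometries. What remains open is a matter of numbers. How high is the barrier of this fragmentation? By how much does that number move when the level is exchanged, and in which direction? As to convention, the level is B3LYP-D3(BJ)/def2-SVP in the gas phase and the energies are given in electronic energy, unless something else is named; a barrier is counted from the minimum at the reactant end of the path.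

The shifts are taken up one level at a time, beginning with the level that keeps the basis set of the geometry. According to the calculation, in electronic energy in the gas phase, the change from B3LYP-D3(BJ)/def2-SVP to B3LYP/def2-SVP//B3LYP-D3(BJ)/def2-SVP moves the barrier, counted from the minimum at the reactant end of the path, by 0.5 kcal/mol, which counts as about the same. The next level in the series is a different one in both parts of its name, and here the calculation gives a shift of another size: in electronic energy in the gas phase, the change from B3LYP-D3(BJ)/def2-SVP to M06-2X/def2-TZVP//B3LYP-D3(BJ)/def2-SVP raises the barrier, counted from the minimum at the reactant end of the path, by 5.9 kcal/mol. For the remaining level, in electronic energy in the gas phase, the change from B3LYP-D3(BJ)/def2-SVP to ωB97M-V/def2-TZVP//B3LYP-D3(BJ)/def2-SVP raises the barrier, counted from the minimum at the reactant end of the path, by 6.3 kcal/mol.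

With the shifts in place, the barriers themselves can be set side by side in the same order of levels. The calculation finds that, on the geometries optimised at B3LYP-D3(BJ)/def2-SVP, the saddle point's and those of the minima on both sides, the barrier in electronic energy above the minimum at the reactant end of the path in the gas phase comes to 64.3 kcal/mol at B3LYP-D3(BJ)/def2-SVP, 64.7 kcal/mol at B3LYP/def2-SVP, 70.2 kcal/mol at M06-2X/def2-TZVP and 70.5 kcal/mol at ωB97M-V/def2-TZVP.

The reaction energy is a separate question: where do the two fragments lie relative to the reactant? At the geometry's own level the calculation gives a 21.4 kcal/mol reaction energy in electronic energy between the minima at the two ends of the path at B3LYP-D3(BJ)/def2-SVP in the gas phase. The first single point yields a 20.0 kcal/mol reaction energy in electronic energy between the minima at the two ends of the path at B3LYP/def2-SVP//B3LYP-D3(BJ)/def2-SVP in the gas phase. Next in the series the calculation gives a 20.4 kcal/mol reaction energy in electronic energy between the minima at the two ends of the path at M06-2X/def2-TZVP//B3LYP-D3(BJ)/def2-SVP in the gas phase. The series closes with a 20.9 kcal/mol reaction energy in electronic energy between the minima at the two ends of the path at ωB97M-V/def2-TZVP//B3LYP-D3(BJ)/def2-SVP in the gas phase.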